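The bonds of `C#C[CH:8]([CH:9]=C)[NH:1][CH:7]=O>>C=[CH:9][CH:7]=O.[H]/[N:1]=[CH:8]\C#C` change in a ring of four reacting atoms at the saddle point: N1, C7, C9 and C8. The steps of one class all share one pattern of changing bonds between the same elements; in this step a carbon-carbon bond forms, a carbon-carbon bond breaks, a carbon-nitrogen bond breaks and a carbon-nitrogen single bond becomes a double bond; the members are steps that start from one molecule, taken from two public data sets and computed anew. Of a structure only the changing bonds, and which of them have an atom in common, decide on membership; 10 non-hydrogen atoms is the largest member's size. The reactant is a formamide: its nitrogen N1 carries one hydrogen and the formyl group, whose carbon C7 bears a hydrogen and a doubly bonded oxygen. N1 is also attached to C8, a saturated carbon that holds one hydrogen and two unsaturated arms, an ethynyl group and a vinyl group. The vinyl group is joined to C8 through C9, a carbon with one hydrogen and a double bond to a terminal methylene. Between the formyl carbon and this vinyl carbon, C7-C9 forms. C9-C8 breaks and C7-N1 breaks, which parts the one molecule into two. C8-N1 rises to a double bond. One product is propenal, in which C7 bears the vinyl group in the place of N1. The other is an imine: its new double bond joins N1, now with one hydrogen as its sole substituent, to C8, which bears one hydrogen and the ethynyl group. One level throughout, B3LYP-D3(BJ)/def2-SVP, gas phase, geometries and harmonic frequencies included; in this class one molecule passes through the saddle point; each barrier is taken from the minimum at the reactant end of the path. Zero-point energy is what a molecule's vibrations keep at absolute zero; a barrier takes in its change from starting point to saddle point. This step's barrier is 91.5 kcal/mol in electronic energy and 88.4 kcal/mol with zero-point energy: a correction of -3.1 kcal/mol. Over 151 counted steps of the class: a median correction of -3.2 kcal/mol, -4.2 kcal/mol to -2.4 kcal/mol for four in five; this step's correction lies inside that range. On a further step of the class take 3.2 kcal/mol off the electronic barrier and keep a margin of 1.0 kcal/mol: that held in at least four of five counted steps. Here: 91.5 kcal/mol less 3.2 kcal/mol leaves 88.3 kcal/mol, against 88.4 kcal/mol computed: 0.1 kcal/mol apart, inside the margin.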